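`Clc1cccc([C:6]2=[CH:7][C@@H:3]3O[C@H:4]2[CH:9]=[CH:1]3)c1`

A meta-chlorophenyl group sits on C6, one hydrogen sits on its double-bond partner C7, and the bridging oxygen sits on C3 and C4, each of which also carries one hydrogen: `Clc1cccc([C:6]2=[CH:7][C@@H:3]3O[C@H:4]2[CH:9]=[CH:1]3)c1>>Clc1cccc([C:6]#[CH:7])c1.o1[cH:3][cH:1][cH:9][cH:4]1`. The step drawn here, read from left to right, is a retro-Diels-Alder loss of an alkyne from a 7-oxanorbornadiene to a furan. The reactant `Clc1cccc([C:6]2=[CH:7][C@H:3]3[CH:1]=[CH:9][C@@H:4]2O3)c1` is a bicycle: a six-membered carbon ring with one oxygen bridging across it and two carbon-carbon double bonds in that ring. One of those double bonds, C6-C7, bears the aryl group; the other, C1-C9, has one hydrogen on each of its carbons. Two bonds break, C3-C7 and C4-C6, and these are the single bonds that tie C6 and C7 to the bridgehead carbons C3 and C4. No pair of atoms that stands apart in the reactant becomes bonded on the product side. C6 and C7 leave as the terminal alkyne `[CH:7]#[C:6]c1cccc(Cl)c1`, in which C6-C7 is a triple bond. The rest of the molecule is the furan `[cH:9]1[cH:1][cH:3]o[cH:4]1`, a five-membered ring of four carbons and one oxygen. As the furan is drawn, C3-C1 and C9-C4 each rise to a double bond, and C1-C9 drops to a single bond. Only the level of the energy changes: the geometries are those of B3LYP-D3(BJ)/def2-SVP; a reaction energy is the difference between the separate, relaxed molecules of the two sides; the energies are electronic, in the gas phase. From B3LYP-D3(BJ)/def2-SVP to B3LYP-D3(BJ)/def2-TZVP this step's reaction energy goes from 12.5 kcal/mol to 7.9 kcal/mol: a shift of -4.6 kcal/mol. Within the class, over 242 counted steps, the shift has its median at -4.5 kcal/mol; -6.1 kcal/mol to -3.8 kcal/mol holds eight of ten; this step, one of those counted, lies inside that span. With a further step of this class in hand, take 4.5 kcal/mol off the value at B3LYP-D3(BJ)/def2-SVP, and the result estimates its reaction energy at B3LYP-D3(BJ)/def2-TZVP, give or take 1.6 kcal/mol (how far the span above reaches from its median); it is the shift's spread that the margin measures: how near either level comes to the true value is another matter. Applied to this step, the rule turns 12.5 kcal/mol into 8.0 kcal/mol (less 4.5 kcal/mol); at B3LYP-D3(BJ)/def2-TZVP the calculation gives 7.9 kcal/mol, 0.1 kcal/mol away, inside the margin.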